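Start with the drawing: `Clc1cccc([C:2]([CH:10]=[C:6]=[O:9])=[O:4])c1.C[C:3]#[CH:5]>>C[c:3]1[o:4][c:2](-c2cccc(Cl)c2)[cH:10][c:6](=[O:9])[cH:5]1`. C2 carries the chlorophenyl ring and the ketone oxygen O4, and its neighbour C10 is the CH group that leads on to the ketene carbon C6, which holds O9. On the alkyne, C3 bears the methyl group and C5 bears a hydrogen. Two bonds form, O4-C3 and C6-C5. As drawn, from left to right, this step is a [4+2] cycloaddition of an alpha-oxoketene with an alkyne to a 4H-pyran-4-one. The product is a six-membered ring with one oxygen in it, and a ketone on the carbon across from that oxygen.

A synthetic chemist asks for one number here, yet the same saddle point can be quoted in several correct ways. How high is the climb from the two separated molecules? How far does that figure move with the kind of energy, with the method, and with the solvent?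

For the numbers, energies are given in electronic energy at ωB97M-V/def2-TZVP//B3LYP-D3(BJ)/def2-SVP in the gas phase, unless something else is named, and a barrier is counted from the separated molecules. On that footing the calculation has a barrier of 19.5 kcal/mol in electronic energy above the separated molecules at ωB97M-V/def2-TZVP//B3LYP-D3(BJ)/def2-SVP in the gas phase. Zero-point energy comes in next, with a barrier of 20.4 kcal/mol in electronic energy with zero-point energy above the separated molecules at ωB97M-V/def2-TZVP//B3LYP-D3(BJ)/def2-SVP in the gas phase. Enthalpy puts the saddle point at a barrier of 19.8 kcal/mol in enthalpy above the separated molecules at ωB97M-V/def2-TZVP//B3LYP-D3(BJ)/def2-SVP in the gas phase. Free energy is the next kind, with a barrier of 31.8 kcal/mol in free energy (harmonic, 1 atm) above the separated molecules at ωB97M-V/def2-TZVP//B3LYP-D3(BJ)/def2-SVP in the gas phase. Treating the low modes after Grimme gives a barrier of 32.4 kcal/mol in free energy (low modes after Grimme, 1 atm) above the separated molecules at ωB97M-V/def2-TZVP//B3LYP-D3(BJ)/def2-SVP in the gas phase.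

The standard state remains: for dissolved species, it fixes the concentration at which every molecule is counted, in place of a gas pressure. The harmonic treatment on that basis comes to a barrier of 30.0 kcal/mol in free energy (harmonic, 1 M) above the separated molecules at ωB97M-V/def2-TZVP//B3LYP-D3(BJ)/def2-SVP in the gas phase. With the Grimme treatment of low modes, the same basis yields a barrier of 30.5 kcal/mol in free energy (low modes after Grimme, 1 M) above the separated molecules at ωB97M-V/def2-TZVP//B3LYP-D3(BJ)/def2-SVP in the gas phase.

Now keep the geometries and change the method. With the saddle point and the minima on both sides kept as optimised at B3LYP-D3(BJ)/def2-SVP, the barrier in electronic energy above the separated molecules in the gas phase comes to 11.9 kcal/mol at B3LYP-D3(BJ)/def2-SVP, 19.0 kcal/mol at M06-2X/6-311+G(d,p), 16.2 kcal/mol at M06-2X/6-31G(d), 20.2 kcal/mol at M06-2X/def2-TZVP and 19.5 kcal/mol at ωB97M-V/def2-TZVP. Three of these methods also come with a direct comparison against the method of the geometry. Set against B3LYP-D3(BJ)/def2-SVP, M06-2X/6-31G(d)//B3LYP-D3(BJ)/def2-SVP raises the barrier, counted from the separated molecules, by 4.3 kcal/mol, both in electronic energy in the gas phase. Next, set against B3LYP-D3(BJ)/def2-SVP, M06-2X/6-311+G(d,p)//B3LYP-D3(BJ)/def2-SVP raises the barrier, counted from the separated molecules, by 7.1 kcal/mol, both in electronic energy in the gas phase. Then, set against B3LYP-D3(BJ)/def2-SVP, M06-2X/def2-TZVP//B3LYP-D3(BJ)/def2-SVP raises the barrier, counted from the separated molecules, by 8.3 kcal/mol, both in electronic energy in the gas phase.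

Solvent comes last, with two continuum models for each of two solvents. Going from the gas phase to the SMD (solvation model based on density) continuum model of toluene at B3LYP-D3(BJ)/def2-SVP, in electronic energy, moves the barrier, counted from the separated molecules, by 0.8 kcal/mol, which counts as about the same. Then, going from the gas phase to a conductor-like polarizable continuum model of toluene at B3LYP-D3(BJ)/def2-SVP, in electronic energy, raises the barrier, counted from the separated molecules, by 1.2 kcal/mol. Next, going from the gas phase to the SMD (solvation model based on density) continuum model of acetonitrile at B3LYP-D3(BJ)/def2-SVP, in electronic energy, raises the barrier, counted from the separated molecules, by 1.8 kcal/mol. Finally, going from the gas phase to a conductor-like polarizable continuum model of acetonitrile at B3LYP-D3(BJ)/def2-SVP, in electronic energy, raises the barrier, counted from the separated molecules, by 2.3 kcal/mol.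

Where does the step lead? The step shows a -58.3 kcal/mol reaction energy in electronic energy between the minima at the two ends of the path at B3LYP-D3(BJ)/def2-SVP in the gas phase. The path has a -53.7 kcal/mol reaction energy in electronic energy between the minima at the two ends of the path at ωB97M-V/def2-TZVP//B3LYP-D3(BJ)/def2-SVP in the gas phase.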